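Bonds to account for in `C[N@@+:3](c1ccccc1Cl)([CH2:2][C:7]#[CH:6])[O-:4]>>C[N:3](c1ccccc1Cl)[O:4][CH:6]=[C:7]=[CH2:2]`: C6-O4 has to form and C2-N3 has to break. On the left, N3 carries the formal plus charge and O4 the formal minus charge. N3 also holds a methyl group, a chlorophenyl ring with the chlorine ortho to nitrogen, and the propargyl chain through C2. C6 is the terminal alkyne carbon and C7 the inner one. On the right, O4 is bonded to C6, N3 is neutral and keeps its methyl group and its ring, and C6, C7 and C2 make up an allene. The nitrogen-oxygen bond is drawn on both sides. C7-C2 rises to a double bond. C6-C7 is drawn triple on the left and double on the right. As drawn, from left to right, this step is a [2,3] shift of propargylamine N-oxides to O-allenyl hydroxylamines.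

The saddle point and the minima on both sides were optimised at B3LYP-D3(BJ)/def2-SVP in the gas phase, and every other level here is a single point on those structures. How high is the barrier at the level that found the geometry, how much energy does the step release, and how far do these two numbers differ from level to level?

Unless something else is named, an energy here is an electronic energy at B3LYP-D3(BJ)/def2-SVP in the gas phase and a barrier is counted from the reactant at its lowest located minimum. The step carries a 12.0 kcal/mol barrier above the reactant at its lowest located minimum, in electronic energy at B3LYP-D3(BJ)/def2-SVP in the gas phase. The product side comes out with a reaction energy of -27.4 kcal/mol between the reactant and the product, each at its lowest located minimum, in electronic energy at B3LYP-D3(BJ)/def2-SVP in the gas phase.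

Now the single points, taken functional by functional and, within each, basis set by basis set. Start with a pair that has one functional and two basis sets. In the calculation, its opening member has a 20.8 kcal/mol barrier above the reactant at its lowest located minimum, in electronic energy at M06-2X/6-31G(d)//B3LYP-D3(BJ)/def2-SVP in the gas phase. The reaction comes with a reaction energy of -25.2 kcal/mol between the reactant and the product, each at its lowest located minimum, in electronic energy at M06-2X/6-31G(d)//B3LYP-D3(BJ)/def2-SVP in the gas phase. In electronic energy in the gas phase, the change from B3LYP-D3(BJ)/def2-SVP to M06-2X/6-31G(d)//B3LYP-D3(BJ)/def2-SVP raises the barrier, counted from the reactant at its lowest located minimum, by 8.8 kcal/mol. The other member of the pair brings a 22.2 kcal/mol barrier above the reactant at its lowest located minimum, in electronic energy at M06-2X/6-311+G(d,p)//B3LYP-D3(BJ)/def2-SVP in the gas phase. Beside it stands a reaction energy of -20.6 kcal/mol between the reactant and the product, each at its lowest located minimum, in electronic energy at M06-2X/6-311+G(d,p)//B3LYP-D3(BJ)/def2-SVP in the gas phase. In electronic energy in the gas phase, the change from B3LYP-D3(BJ)/def2-SVP to M06-2X/6-311+G(d,p)//B3LYP-D3(BJ)/def2-SVP raises the barrier, counted from the reactant at its lowest located minimum, by 10.2 kcal/mol.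

Then the second pair, again one functional with two basis sets. Its opening member brings a 20.2 kcal/mol barrier above the reactant at its lowest located minimum, in electronic energy at ωB97X-D/6-311+G(d,p)//B3LYP-D3(BJ)/def2-SVP in the gas phase. The reaction comes with a reaction energy of -21.8 kcal/mol between the reactant and the product, each at its lowest located minimum, in electronic energy at ωB97X-D/6-311+G(d,p)//B3LYP-D3(BJ)/def2-SVP in the gas phase. In electronic energy in the gas phase, the change from B3LYP-D3(BJ)/def2-SVP to ωB97X-D/6-311+G(d,p)//B3LYP-D3(BJ)/def2-SVP raises the barrier, counted from the reactant at its lowest located minimum, by 8.2 kcal/mol. The closing member of the list brings a 20.1 kcal/mol barrier above the reactant at its lowest located minimum, in electronic energy at ωB97X-D/def2-TZVP//B3LYP-D3(BJ)/def2-SVP in the gas phase. Beside it stands a reaction energy of -23.4 kcal/mol between the reactant and the product, each at its lowest located minimum, in electronic energy at ωB97X-D/def2-TZVP//B3LYP-D3(BJ)/def2-SVP in the gas phase. In electronic energy in the gas phase, the change from B3LYP-D3(BJ)/def2-SVP to ωB97X-D/def2-TZVP//B3LYP-D3(BJ)/def2-SVP raises the barrier, counted from the reactant at its lowest located minimum, by 8.1 kcal/mol.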